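Here is the step on today's board: `CC[C:2]#[N+:5][CH2-:7].c1csc([C:1]#[CH:4])c1>>CC[C:2]1=[N:5][CH2:7][CH:4]=[C:1]1c1cccs1`. You have two bonds to make, C2-C1 and C7-C4. What has to go? Nothing breaks outright: as drawn, C1-C4 and C2-N5 are each a triple bond on the left and a double bond on the right. The product as drawn holds a new five-membered ring, with the ethyl group on C2 and the sulfur ring on C1.

The step drawn here, read from left to right, is a 1,3-dipolar cycloaddition of a nitrile ylide to an alkyne.

The saddle point of this step and the minima on both sides were optimised at B3LYP-D3(BJ)/def2-SVP, and every other level you meet today is a single point on those geometries. That leaves two questions open. How high is the barrier? And how far does that number differ from level to level?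

Before any number, fix the convention: what follows is electronic energy at B3LYP-D3(BJ)/def2-SVP in the gas phase, with each barrier counted from the separated molecules, wherever nothing else is named. Your starting value is a barrier of 3.9 kcal/mol at B3LYP-D3(BJ)/def2-SVP in the gas phase, in electronic energy, above the separated molecules. The step as a whole carries a reaction energy of -93.2 kcal/mol at B3LYP-D3(BJ)/def2-SVP in the gas phase, in electronic energy, between the separate, relaxed molecules of the two sides.

Now go through the names one at a time. Start with B3LYP/def2-SVP, which shares its basis set with the level of the geometries. There you find a barrier of 10.9 kcal/mol at B3LYP/def2-SVP//B3LYP-D3(BJ)/def2-SVP in the gas phase, in electronic energy, above the separated molecules. The same single points yield a reaction energy of -85.6 kcal/mol at B3LYP/def2-SVP//B3LYP-D3(BJ)/def2-SVP in the gas phase, in electronic energy, between the separate, relaxed molecules of the two sides. From B3LYP-D3(BJ)/def2-SVP to B3LYP/def2-SVP//B3LYP-D3(BJ)/def2-SVP the barrier, counted from the separated molecules, rises by 7.0 kcal/mol; both barriers are in electronic energy in the gas phase.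

What if you keep the functional of the geometries and change the basis set? Here you read a barrier of 2.9 kcal/mol at B3LYP-D3(BJ)/6-31G(d)//B3LYP-D3(BJ)/def2-SVP in the gas phase, in electronic energy, above the separated molecules. For the whole step you have a reaction energy of -96.8 kcal/mol at B3LYP-D3(BJ)/6-31G(d)//B3LYP-D3(BJ)/def2-SVP in the gas phase, in electronic energy, between the separate, relaxed molecules of the two sides. From B3LYP-D3(BJ)/def2-SVP to B3LYP-D3(BJ)/6-31G(d)//B3LYP-D3(BJ)/def2-SVP the barrier, counted from the separated molecules, moves by 1.0 kcal/mol: the two values count as about the same; both barriers are in electronic energy in the gas phase.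

And if both parts of the name change? Take M06-2X/6-311+G(d,p) first. It returns a barrier of 6.2 kcal/mol at M06-2X/6-311+G(d,p)//B3LYP-D3(BJ)/def2-SVP in the gas phase, in electronic energy, above the separated molecules. On the same geometries of the two sides you get a reaction energy of -93.9 kcal/mol at M06-2X/6-311+G(d,p)//B3LYP-D3(BJ)/def2-SVP in the gas phase, in electronic energy, between the separate, relaxed molecules of the two sides. From B3LYP-D3(BJ)/def2-SVP to M06-2X/6-311+G(d,p)//B3LYP-D3(BJ)/def2-SVP the barrier, counted from the separated molecules, rises by 2.3 kcal/mol; both barriers are in electronic energy in the gas phase.

One name remains, ωB97X-D/def2-TZVP. Its single point on the saddle point brings a barrier of 8.3 kcal/mol at ωB97X-D/def2-TZVP//B3LYP-D3(BJ)/def2-SVP in the gas phase, in electronic energy, above the separated molecules. The two sides stand apart by a reaction energy of -95.9 kcal/mol at ωB97X-D/def2-TZVP//B3LYP-D3(BJ)/def2-SVP in the gas phase, in electronic energy, between the separate, relaxed molecules of the two sides. From B3LYP-D3(BJ)/def2-SVP to ωB97X-D/def2-TZVP//B3LYP-D3(BJ)/def2-SVP the barrier, counted from the separated molecules, rises by 4.4 kcal/mol; both barriers are in electronic energy in the gas phase.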